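`CC[CH:7]=[N+:4]=[N-:8].COC(OC)[C:3]#[C:9]C`

Five reacting atoms form the ring I have to watch: C7, N4, N8, C9 and C3. I write the reaction down as drawn: `CC[CH:7]=[N+:4]=[N-:8].COC(OC)[C:3]#[C:9]C>>CC[C@H:7]1[N:4]=[N:8][C:9](C)=[C:3]1C(OC)OC`. As drawn, from left to right, this step is a 1,3-dipolar cycloaddition of a diazo compound to an alkyne.

I read the left side. C7 carries an ethyl group and one hydrogen, and it is doubly bonded to N4. N4 bears the formal plus charge. N8 stands at the end of the chain and bears the formal minus charge. In the other molecule C3 and C9 share a triple bond. C3 carries the carbon with the two methoxy groups. C9 carries a methyl group.

Now the right side. C7, N4, N8, C9 and C3 are closed into a ring of five atoms, and no formal charge remains. Two bonds form: C7-C3 and N8-C9. C7-N4 drops to a single bond. C3-C9 is triple on the left and double on the right. N4 and N8 stand joined by a double bond in the ring. C7 is now a ring carbon that keeps its ethyl group and its hydrogen. So the chain of C7, N4 and N8 adds across C3 and C9: C7 goes to C3, and N8 goes to C9.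

That is all I can read off the drawing. Now I turn to the calculation and fix my terms. The level is B3LYP-D3(BJ)/def2-SVP in the gas phase, the energies are given in electronic energy and a barrier is counted from the complex of the two partners, unless something else is named. Charges are IAO charges and bond orders are Wiberg bond orders in the IAO basis. The path runs in one stage.

I start at the reactant end. Where does the transition state lie? The transition state comes at 32% of the stretch of the path in which the bonds change. I look at C7-C3 and N8-C9 at that place. Once 32% of the stretch of the path in which the bonds change lies behind, the electronic energy at B3LYP-D3(BJ)/def2-SVP in the gas phase has come to 15.8 kcal/mol above the complex of the two partners; C7-C3 measures 2.26 Å (bond order 0.27), N8-C9 measures 2.38 Å (0.22).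

How high is the barrier? The calculation gives a barrier that comes to 15.8 kcal/mol above the complex of the two partners, in electronic energy at B3LYP-D3(BJ)/def2-SVP in the gas phase. Beside it stands a barrier that comes to 17.1 kcal/mol above the complex of the two partners, in electronic energy at ωB97M-V/def2-TZVP//B3LYP-D3(BJ)/def2-SVP in the gas phase.

How far have the two forming bonds come at the transition state? At the transition state the two forming bonds stand, on average, at 24% of their change in bond order; under 40% counts as early and over 60% as late, so it is early; the per cent of the stretch measures something else, the place on the way.

I go on along the path and read C7-C3 and N8-C9 again. Once 97% of the stretch of the path in which the bonds change lies behind, the electronic energy at B3LYP-D3(BJ)/def2-SVP in the gas phase has come to 36.7 kcal/mol below the complex of the two partners; C7-C3 measures 1.57 Å (bond order 0.97), N8-C9 measures 1.57 Å (0.98). The path goes on beyond the point at 97% of that stretch: the energy there is still 15.7 kcal/mol above the minimum at the product end of the path. In the calculation the whole path carries a reaction energy of -52.4 kcal/mol between the minima at the two ends of the path, in electronic energy at B3LYP-D3(BJ)/def2-SVP in the gas phase.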